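What happens to the barrier of `C/[C:1](N)=[C:2](\O)[CH:5]=[O:4]>>C[C@:1]1(N)[C@H:5]2[O:4][C@:2]21O` between two kinds of calculation, and what do I allow for on a next step like it? The steps of one class all share one pattern of changing bonds between the same elements; in this step a carbon-carbon bond forms, a carbon-oxygen bond forms, a carbon-carbon double bond becomes a single bond and a carbon-oxygen double bond becomes a single bond; the members are steps that start from one molecule, taken from a public data set and computed anew. The class takes in which changing bonds share an atom and leaves out all else in a structure; in size the members go up to 9 non-hydrogen atoms. Two bonds form here, C1-C5 and C2-O4. C2-C1 drops to a single bond, and C5-O4 drops to a single bond. The reactant is an open chain of three carbons, C1, C2 and C5, that ends in O4. C1 bears a methyl group and an amino group, and C2 bears a hydroxyl group; the methyl and hydroxyl groups are drawn on the same side of the carbon-carbon double bond. C5 is an aldehyde carbon: it bears one hydrogen, and its double bond goes to O4. At the saddle point the reacting atoms C1, C2, O4 and C5 form a ring of four atoms. The product is a bicycle of two three-membered rings that share the edge between C2 and C5, one all carbon and the other closed by O4. C1, the apex of the carbon ring, bears the methyl and amino groups, C2 the hydroxyl group and C5 the hydrogen, and O4 is an ether oxygen bonded to C2 and C5. Counted from the minimum at the reactant end of the path: electronic energies, gas phase, geometries from B3LYP-D3(BJ)/def2-SVP throughout. Between M06-2X/def2-TZVP and ωB97M-V/def2-TZVP this step's barrier moves by -1.8 kcal/mol: from 93.9 kcal/mol to 92.1 kcal/mol. The class's own record, 118 steps computed alike: a median move of -1.8 kcal/mol, eight of ten from -2.7 kcal/mol to -0.7 kcal/mol: this step lies inside that span. The barrier at ωB97M-V/def2-TZVP of a next step computed alike is estimated by its barrier at M06-2X/def2-TZVP with the class's median added, give or take 1.1 kcal/mol: the sum lay that near in eight of ten or more of the steps counted. Left as it stands, this step's 93.9 kcal/mol at M06-2X/def2-TZVP lies 1.8 kcal/mol from its barrier at ωB97M-V/def2-TZVP; once the median is added the distance is 0.0 kcal/mol (the sum: 92.1 kcal/mol): within the allowance. This step belongs to the 118 steps counted.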